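`O=C(C(F)(F)F)/[CH:9]=[S+:7]/[O-:5].C[C:6](C)=[CH:3]CC#N`

The ring of atoms in which the bonds change holds five atoms, C9, S7, O5, C6 and C3, and they come from two molecules: `O=C(C(F)(F)F)/[CH:9]=[S+:7]/[O-:5].C[C:6](C)=[CH:3]CC#N>>C[C:6]1(C)[O:5][S:7][C@H:9](C(=O)C(F)(F)F)[C@H:3]1CC#N`. On the left, C9 carries a carbonyl group with a trifluoromethyl group on it and is doubly bonded to S7, which bears O5; the formal positive charge stands on S7 and the formal negative charge on O5. In the alkene, C6 carries two methyl groups and C3 carries the cyanomethyl group. Two bonds form, C9-C3 and O5-C6. C9-S7 drops to a single bond, and C3-C6 drops to a single bond. The saddle point of this step is exo, and in it the carbonyl group on C9 is s-trans to the reacting C9-S7 double bond.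

The step drawn here, read from left to right, is a 1,3-dipolar cycloaddition of a sulfine (a thiocarbonyl oxide) to an alkene.

This sulfine has two forms, and this step starts from the one with the larger group on carbon across from the oxygen; its barrier and reaction energy count from that form alone.

How high is this saddle point above the two molecules, and how much does that figure depend on what is counted and on the method? The level is ωB97M-V/def2-TZVP//B3LYP-D3(BJ)/def2-SVP in the gas phase, the energies are given in electronic energy and a barrier is counted from the separated molecules, unless something else is named. For the saddle point, the calculation finds a barrier of 16.2 kcal/mol at ωB97M-V/def2-TZVP//B3LYP-D3(BJ)/def2-SVP in the gas phase, in electronic energy, above the separated molecules.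

What becomes of that figure once the vibrations enter? Next in line comes a barrier of 17.6 kcal/mol at ωB97M-V/def2-TZVP//B3LYP-D3(BJ)/def2-SVP in the gas phase, in electronic energy with zero-point energy, above the separated molecules. The step then has a barrier of 16.9 kcal/mol at ωB97M-V/def2-TZVP//B3LYP-D3(BJ)/def2-SVP in the gas phase, in enthalpy, above the separated molecules.

And what does free energy make of the same saddle point? Here the step shows a barrier of 32.7 kcal/mol at ωB97M-V/def2-TZVP//B3LYP-D3(BJ)/def2-SVP in the gas phase, in free energy (harmonic, 1 atm), above the separated molecules.

How are the soft vibrations handled? The treatment of low modes after Grimme gives each vibration an entropy between that of a harmonic oscillator and that of a free rotor, closer to the rotor the softer the vibration, while zero-point energy and enthalpy stay harmonic. Handled this way, the step has a barrier of 32.8 kcal/mol at ωB97M-V/def2-TZVP//B3LYP-D3(BJ)/def2-SVP in the gas phase, in free energy (low modes after Grimme, 1 atm), above the separated molecules.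

The standard state is the last thing to vary. The harmonic treatment then comes to a barrier of 30.8 kcal/mol at ωB97M-V/def2-TZVP//B3LYP-D3(BJ)/def2-SVP in the gas phase, in free energy (harmonic, 1 M), above the separated molecules, and the treatment of low modes comes to a barrier of 30.9 kcal/mol at ωB97M-V/def2-TZVP//B3LYP-D3(BJ)/def2-SVP in the gas phase, in free energy (low modes after Grimme, 1 M), above the separated molecules.

What do other levels give on the same geometries? With the saddle point and the minima on both sides kept as optimised at B3LYP-D3(BJ)/def2-SVP, the barrier in electronic energy above the separated molecules in the gas phase comes to 3.7 kcal/mol at B3LYP-D3(BJ)/def2-SVP, 4.3 kcal/mol at B3LYP-D3(BJ)/6-31G(d), 9.0 kcal/mol at M06-2X/6-311+G(d,p), 12.7 kcal/mol at ωB97X-D/6-311+G(d,p) and 16.2 kcal/mol at ωB97M-V/def2-TZVP.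

How does each compare with the level that made the geometries? In the case of the second basis set, set against B3LYP-D3(BJ)/def2-SVP, B3LYP-D3(BJ)/6-31G(d)//B3LYP-D3(BJ)/def2-SVP moves the barrier, counted from the separated molecules, by 0.6 kcal/mol: the two values count as about the same; both barriers are in electronic energy in the gas phase. Next, set against B3LYP-D3(BJ)/def2-SVP, M06-2X/6-311+G(d,p)//B3LYP-D3(BJ)/def2-SVP raises the barrier, counted from the separated molecules, by 5.3 kcal/mol; both barriers are in electronic energy in the gas phase. In the third comparison, set against B3LYP-D3(BJ)/def2-SVP, ωB97X-D/6-311+G(d,p)//B3LYP-D3(BJ)/def2-SVP raises the barrier, counted from the separated molecules, by 9.0 kcal/mol; both barriers are in electronic energy in the gas phase.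

Where does the step lead once the ring has closed, in `CC1(C)OS[C@H](C(=O)C(F)(F)F)[C@H]1CC#N`? The step has a reaction energy of -32.3 kcal/mol at ωB97M-V/def2-TZVP//B3LYP-D3(BJ)/def2-SVP in the gas phase, in electronic energy, between the minima at the two ends of the path. It also shows a reaction energy of -33.9 kcal/mol at B3LYP-D3(BJ)/def2-SVP in the gas phase, in electronic energy, between the minima at the two ends of the path.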